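`C[NH:5][NH:1][NH2:3].N[N:9]=[O:6]`

Six atoms make up the ring in which everything happens here: N5, N1, N3, H3, O6 and N9. The first four come from one molecule, `C[NH:5][NH:1][NH2:3]`, a chain of three nitrogens that carries a methyl group on N5. The other two come from its partner, `N[N:9]=[O:6]`, where N9 is double bonded to O6 and also holds an amino group.

Written out with labels, the reaction is `C[NH:5][NH:1][NH2:3].N[N:9]=[O:6]>>C[NH:5][N:9](N)[OH:6].[H]/[N:3]=[N:1]\[H]`. Reading the two sides against each other, two bonds form and two bonds break. N5-N9 forms and joins the methyl-bearing nitrogen to the nitroso nitrogen. H3-O6 forms and turns the oxygen into a hydroxyl group. N1-N5 breaks, which cuts the chain of three nitrogens. N3-H3 breaks, which hands the hydrogen over to oxygen. Within the ring, N1-N3 rises to a double bond and N9-O6 drops to a single bond. What leaves is the small molecule `[H]/N=N\[H]`, and what stays is `CNN(N)O`.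

For somebody who wants to picture this step, the drawing leaves several things open. How high is the climb? Where on the path does the top lie? Does the hydrogen move across while the two nitrogens join, or is one of these events done when the other starts?

Two conventions come ahead of the numbers. For the energies, the level is B3LYP-D3(BJ)/def2-SVP in the gas phase and the energies are given in electronic energy, unless something else is named; a barrier is counted from the complex of the two partners. For the bonds, the bond orders are of Wiberg's kind, in the IAO basis.

Now walk along the path from the side of the starting materials. The thing to look at in the ring is the gap between N5 and N9, set beside the gap between H3 and O6, and the state of the two bonds that have to go. The calculation finds that at 25% of the stretch of the path in which the bonds change the electronic energy at B3LYP-D3(BJ)/def2-SVP in the gas phase is 46.1 kcal/mol above the complex of the two partners, with N5-N9 at 2.05 Å (bond order 0.25), H3-O6 at 1.65 Å (0.11), N1-N5 at 1.75 Å (0.78), N3-H3 at 1.04 Å (0.79).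

Where is the top of the hill? On this path the transition state comes at 46% of the stretch of the path in which the bonds change. For the height, the optimised saddle point stands for a barrier of 64.8 kcal/mol in electronic energy above the complex of the two partners at B3LYP-D3(BJ)/def2-SVP in the gas phase. Recomputing the energy on the same geometry yields a barrier of 72.9 kcal/mol in electronic energy above the complex of the two partners at ωB97M-V/def2-TZVP//B3LYP-D3(BJ)/def2-SVP in the gas phase.

Next comes the question of sequence. The hydrogen has one old partner and one new partner, and the computed answer is that along the path H3-O6 and N3-H3 change together. For the link between the two molecules against the departure of the hydrogen, along the path N5-N9 and N3-H3 change together.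

What remains is the far end of the path, where the two products are taking their drawn shape. Look at the same four contacts again, now with the hydroxyl group and the new nitrogen-nitrogen link in view, and at how wide the gaps to the departing fragment are. In the calculation, at 99% of the stretch of the path in which the bonds change the electronic energy at B3LYP-D3(BJ)/def2-SVP in the gas phase is 39.0 kcal/mol above the complex of the two partners, with N5-N9 at 1.49 Å (bond order 0.92), H3-O6 at 0.98 Å (0.79), N1-N5 at 2.40 Å (0.10), N3-H3 at 1.91 Å (0.08).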